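What the structures show as drawn, in `COC(=O)[c:9]1c(=O)o[cH:5][cH:2][cH:6]1.CCS[CH:4]=[CH2:8]>>CCS[C@@H:4]1[C@@H:5]2OC(=O)[C@@:9](C(=O)OC)([CH:6]=[CH:2]2)[CH2:8]1`, is where the groups stand at the reacting atoms. As drawn, from left to right, this step is a Diels-Alder reaction of a 2-pyrone with an alkene. In the pyrone `COC(=O)[c:9]1[cH:6][cH:2][cH:5]oc1=O`, the six-membered ring holds one oxygen and, bonded to it, one carbonyl carbon. C9 bears a methyl ester group and is also bonded to the ring carbonyl carbon, so two carbonyl carbons stand directly on it. C5, at the other end of the carbon stretch C9, C6, C2, C5, bears one hydrogen and is bonded to the ring oxygen. C6 and C2 between them bear one hydrogen each. With the ring written in alternating bonds, C9-C6 and C2-C5 are double bonds and C6-C2 is a single bond. In the alkene `[CH2:8]=[CH:4]SCC`, C4 bears one hydrogen and an ethylthio group, attached through sulfur, while C8 is a methylene end with two hydrogens.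

Two bonds form. C9-C8 joins the methylene end to the carbon that bears the ester group, and C5-C4 joins the carbon that bears the ethylthio group to the carbon on the ring oxygen. C9-C6, C2-C5 and C8-C4 each drop to a single bond, and C6-C2 rises to a double bond. No bond breaks. The product `CCS[C@H:4]1[CH2:8][C@:9]2(C(=O)OC)[CH:6]=[CH:2][C@H:5]1OC2=O` contains a new six-membered carbon ring, C9, C6, C2, C5, C4, C8, and the oxygen and carbonyl carbon of the old ring now form a bridge between C5 and C9. C9 has become a carbon with four non-hydrogen substituents, and C4 keeps its ethylthio group.

Electronic energies in the gas phase, barriers from the separated molecules; both levels on geometries from B3LYP-D3(BJ)/def2-SVP. Between B3LYP/def2-SVP and B3LYP-D3(BJ)/def2-SVP this step's barrier moves by -12.5 kcal/mol: from 29.0 kcal/mol to 16.5 kcal/mol. Over 31 steps of the class, computed alike, that change has a median of -12.5 kcal/mol; its middle eight tenths run from -13.8 kcal/mol to -11.2 kcal/mol: this step lies inside that span. A next step of this class computed alike: its barrier at B3LYP/def2-SVP plus the class's median, give or take 1.3 kcal/mol, is what to expect at B3LYP-D3(BJ)/def2-SVP: it held in eight of ten or more of these steps. On this step itself 29.0 kcal/mol with the median added gives 16.5 kcal/mol, 0.0 kcal/mol from the 16.5 kcal/mol at B3LYP-D3(BJ)/def2-SVP: within that allowance.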